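What sits at the reacting atoms of these two molecules, and which bonds are new on the product side?

Read the groups off the drawing: `CC(=O)[N-:9][N+:8](C)=[CH2:5].FC(F)(F)[C:6]#[CH:7]>>CC(=O)[N:9]1[N:8](C)[CH2:5][C:6](C(F)(F)F)=[CH:7]1`. As drawn, from left to right, this step is a 1,3-dipolar cycloaddition of an azomethine imine to an alkyne.

The azomethine imine on the left offers a chain of three atoms: N9, N8 and C5. N9 carries an acetyl group and a formal negative charge. N8, the middle atom of the chain, carries a methyl group and a formal positive charge, and a double bond joins it to C5. C5 is a methylene end with two hydrogens. The alkyne has a triple bond between C6 and C7. C6 carries a trifluoromethyl group, and C7 carries one hydrogen.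

The right-hand side is one molecule with no formal charges, built on a five-membered ring that runs N9, N8, C5, C6, C7 and closes back to N9. Two bonds form. C5-C6 is a new bond between the methylene end and the carbon with the trifluoromethyl group. N9-C7 is a new bond between the nitrogen with the acetyl group and the carbon with the hydrogen. C5-N8 drops to a single bond. C6-C7 drops to a double bond.

Only the level of the energy changes: the geometries are those of B3LYP-D3(BJ)/def2-SVP; reaction energies are differences between the separate, relaxed molecules of the two sides; electronic energies in the gas phase are used throughout. At B3LYP/def2-SVP this step's reaction energy is -66.1 kcal/mol; at B3LYP-D3(BJ)/def2-SVP it is -73.2 kcal/mol: a shift of -7.1 kcal/mol. Among the 137 steps counted for this class, the shift has a median of -7.9 kcal/mol, eight of ten from -9.4 kcal/mol to -6.8 kcal/mol; this step, one of those counted, lies inside that span. Given a further step of the class, the estimate of the reaction energy at B3LYP-D3(BJ)/def2-SVP is the value at B3LYP/def2-SVP less 7.9 kcal/mol, allowing 1.5 kcal/mol, that span's farthest reach from its median; the margin tells how well the one level can stand in for the other in this class, not how accurate either is. On this step: -66.1 kcal/mol less 7.9 kcal/mol gives -74.0 kcal/mol; the value computed at B3LYP-D3(BJ)/def2-SVP is -73.2 kcal/mol; 0.8 kcal/mol apart, inside the margin.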